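The pentafluorophenyl member: `[CH:4]#[N+:2][NH-:6].Fc1c(F)c(F)c([C:5]#[CH:7])c(F)c1F>>Fc1c(F)c(F)c(-[c:5]2[nH:6][n:2][cH:4][cH:7]2)c(F)c1F`

The 3-nitrophenyl member: `[CH:4]#[N+:2][NH-:6].O=[N+]([O-])c1cccc([C:5]#[CH:7])c1>>O=[N+]([O-])c1cccc(-[c:5]2[nH:6][n:2][cH:4][cH:7]2)c1`

Taken from left to right as drawn, each of the two reactions is a 1,3-dipolar cycloaddition of a nitrile imine to an alkyne.

Same in both members: the left-hand side holds the nitrile imine, a chain of three atoms in which C4, with one hydrogen, is triple-bonded to N2, and N2 is bonded to N6, also with one hydrogen. As drawn, N2 carries a formal plus charge and N6 a formal minus charge. Its partner is a terminal alkyne: C5 is triple-bonded to C7, C7 carries a hydrogen, and C5 carries the aryl group. The right-hand side of each member is one molecule, with a five-membered ring running C5, N6, N2, C4, C7 and back to C5.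

Two bonds form, the same two in both members: C4-C7 and N6-C5. Both triple bonds are gone: C4-N2 and C7-C5 are ring bonds on the right-hand side. The formal charges on N2 and N6 are gone as well.

The one group that changes is the aryl group on C5. In the pentafluorophenyl member it is a benzene ring with fluorine on all five open positions. In the 3-nitrophenyl member that ring has one nitro group, meta to the bond to C5, and hydrogen on the other four positions. On the left-hand side the aryl group sits on C5 as an atom of the triple bond; on the right-hand side it sits on C5 as the ring atom bonded to N6 and C7. In both members it is therefore on an atom whose bonds change, while the fluorines and the nitro group stand further off, on the aryl ring.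

Both reaction energies are defined alike: the difference between the separate, relaxed molecules of the two sides, with the left-hand side subtracted; structures are not part of the comparison: reactants and products are those of B3LYP-D3(BJ)/def2-SVP, and so are the harmonic frequencies; a difference of 1.0 kcal/mol or less is too close to call; above that, the lower reaction energy is the more negative or less positive one; what is compared throughout is the reaction energy at B3LYP-D3(BJ)/def2-SVP in the gas phase; each free energy is that of ideal gases at 1 atm and 298.15 K; a product that is one molecule has less free motion than the two reactants had, and only the free energy counts that loss of entropy.

Taken in electronic energy, the reaction energy is -112.6 kcal/mol in the pentafluorophenyl member's case and -110.9 kcal/mol in the 3-nitrophenyl member's; the difference comes to 1.7 kcal/mol, and the lower value belongs to the pentafluorophenyl member.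

In free energy, -93.7 kcal/mol is computed as the reaction energy of the pentafluorophenyl member, -91.4 kcal/mol as that of the 3-nitrophenyl member: a difference of 2.3 kcal/mol, and the pentafluorophenyl member lies lower.

Subtracting the pentafluorophenyl member's reaction energy from the 3-nitrophenyl member's gives the energy of a formal exchange: the 3-nitrophenyl member's reaction forwards, the pentafluorophenyl member's backwards.

From electronic energy to free energy, +18.9 kcal/mol is the shift of the pentafluorophenyl member's reaction energy and +19.5 kcal/mol that of the 3-nitrophenyl member's; with its sign, the difference is +1.7 kcal/mol before and +2.3 kcal/mol after the change, 0.6 kcal/mol apart.

Within the class (190 counted pairs from 199 reactions), a pair's difference changes by a median of 0.5 kcal/mol, against 19.4 kcal/mol for a reaction energy alone, both as sizes; in eight pairs out of ten the change is 1.0 kcal/mol or less; ranking is possible in electronic energy for 136 pairs: in free energy the ranking comes out the same in 130, opposite in 1, too close to call in 5; the pairs counted for the class include this pair.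

For one more pair from the class, take the difference in free energy to be its value in electronic energy: within 1.0 kcal/mol of that value eight times out of ten; of the 136 ranked pairs the ranking survives in 130; single reaction energies are shifted at least twice as much, 19.4 kcal/mol against 0.5 kcal/mol in the median; agreement between the two settings is counted; the accuracy of the harmonic treatment is a separate matter.

Held against that rule, this pair's difference changes by 0.6 kcal/mol, within the rule's 1.0 kcal/mol; and the pentafluorophenyl member keeps the lower reaction energy from electronic energy to free energy.

How often such an estimate holds was counted on some computed cases of the class; for further cases it may hold less often.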